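`C[S@:2](=O)[O:1][CH2:8][C:5](Cc1ccccc1)=[CH2:4]`

Start with the left-hand structure. A sulfur, S2, carries a methyl group and a doubly bonded oxygen, and a single bond ties it to O1. O1 sits on the methylene carbon C8. C8 sits on C5, and C5 holds a benzyl group and, through a double bond, the terminal methylene carbon C4. The step as drawn is `C[S@:2](=O)[O:1][CH2:8][C:5](Cc1ccccc1)=[CH2:4]>>C[S@@:2](=O)([CH2:4][C:5](Cc1ccccc1)=[CH2:8])=[O:1]`.

As drawn, from left to right, this step is a [2,3] rearrangement of an allyl sulfinate to an allyl sulfone.

Compare the two sides atom by atom. On the right, S2 holds C4, the carbon that was the outer end of the double bond, and C8 has become the terminal methylene. So C4-S2 forms and C8-O1 breaks. In the same drawing, C4-C5 drops to a single bond, C5-C8 rises to a double bond and O1-S2 rises to a double bond. S2 ends up with the methyl group, two doubly bonded oxygens and C4, and the benzyl group stays on C5. The reacting atoms S2, O1, C8, C5 and C4 form a ring of five atoms at the transition state.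

What is open is how high the climb goes and how the two drawn bond changes are spaced along it. The level is B3LYP-D3(BJ)/def2-SVP in the gas phase and the energies are given in electronic energy, unless something else is named; a barrier is counted from the minimum at the reactant end of the path. Bond orders are Wiberg bond orders in the IAO basis and charges are IAO charges.

Take the pair C4 and S2 and the pair C8 and O1: 1% into the stretch of the path in which the bonds change, the electronic energy at B3LYP-D3(BJ)/def2-SVP in the gas phase stands at 17.8 kcal/mol above the minimum at the reactant end of the path; C4-S2 is 2.74 Å long (bond order 0.03), C8-O1 is 1.55 Å long (0.86).

Where does the transition state lie? The transition state comes at 38% of the stretch of the path in which the bonds change. And how high is it? The calculation finds a barrier in electronic energy above the minimum at the reactant end of the path at B3LYP-D3(BJ)/def2-SVP in the gas phase that comes to 36.3 kcal/mol. Next to it stands a barrier in electronic energy above the minimum at the reactant end of the path at ωB97M-V/def2-TZVP//B3LYP-D3(BJ)/def2-SVP in the gas phase that comes to 37.5 kcal/mol.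

How far have the bond changes come there? Judged by how far the bond changes have come at the transition state, 47% on average (under 40% early, over 60% late), the transition state is central; the per cent of the stretch says where it lies on the way, which is another measure. Which of the two drawn bonds has moved further at that point? At the transition state, C4-S2 is less advanced than C8-O1.

Do C4-S2 and C8-O1 change together or one after the other? Along the path C4-S2 lags behind C8-O1. Along the path the bonds change in one stage. At what point does each of the two reach the middle of its change? C8-O1 reaches half of its change at 28% of the stretch of the path in which the bonds change, and C4-S2 reaches half of its change at 58% of that stretch.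

Turn again to the pair C4 and S2 and the pair C8 and O1: 98% into the stretch of the path in which the bonds change, the electronic energy at B3LYP-D3(BJ)/def2-SVP in the gas phase stands at 15.0 kcal/mol above the minimum at the reactant end of the path; C4-S2 is 1.95 Å long (bond order 0.68), C8-O1 is 2.72 Å long (0.02). At 98% of that stretch the path is not yet at its end: the energy there lies 11.3 kcal/mol above the minimum at the product end of the path. The step carries a reaction energy of 3.7 kcal/mol in electronic energy between the minima at the two ends of the path at B3LYP-D3(BJ)/def2-SVP in the gas phase. A basis as small as def2-SVP describes oxidised sulfur poorly. B3LYP-D3(BJ)/def2-SVP puts this step's reaction energy too high: on the same geometries ωB97M-V/def2-TZVP gives -10.9 kcal/mol. In electronic energy the step is therefore downhill, not uphill.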